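How high is the barrier of this step, and how far does that figure depend on the calculation behind it?

Start with the drawing, `N[C:1](C/[N:3]=[CH:2]\O)=[O:7]>>N[C:1]12C[N:3]1[CH:2](O)[O:7]2`: C1 carries an amino group and a double bond to O7, a methylene group links C1 to N3, and N3 is doubly bonded to C2, which bears a hydroxyl group and one hydrogen. In this step a carbon-nitrogen bond forms, a carbon-oxygen bond forms, a carbon-nitrogen double bond becomes a single bond and a carbon-oxygen double bond becomes a single bond; the steps of its class, steps that start from one molecule, taken from two public data sets and computed anew, all share this pattern of bonds between the same elements. The class takes in which changing bonds share an atom and leaves out all else in a structure; in size the members go up to 8 non-hydrogen atoms.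

Both double bonds of this open chain take part in the step. C1 and N3 both hang on the methylene group, so the new C1-N3 bond closes a ring of three atoms with the methylene carbon. The new C2-O7 bond closes a ring of four atoms, C1, N3, C2 and O7, which shares C1-N3 with the three-membered ring. C1-O7 drops to a single bond, and C2-N3 drops to a single bond. C1 now bears the amino group, the methylene group, N3 and O7; C2 bears the hydroxyl group, its hydrogen, N3 and O7; N3 is bonded to three carbons. At the saddle point the reacting atoms form a ring of four atoms.

Electronic energies in the gas phase, barriers from the minimum at the reactant end of the path; both levels on geometries from B3LYP-D3(BJ)/def2-SVP. Between B3LYP-D3(BJ)/def2-SVP and ωB97M-V/def2-TZVP this step's barrier moves by -5.9 kcal/mol: from 67.8 kcal/mol to 61.9 kcal/mol. The class's own record, 36 steps computed alike: a median move of -4.5 kcal/mol, eight of ten from -8.3 kcal/mol to -3.0 kcal/mol: this step lies inside that span. For a next step of this class computed alike, add the class's median to its barrier at B3LYP-D3(BJ)/def2-SVP and allow 3.8 kcal/mol either way for the barrier at ωB97M-V/def2-TZVP: the sum lay that near in eight of ten or more of the steps counted. If nothing is added, this step's barrier at B3LYP-D3(BJ)/def2-SVP is 5.9 kcal/mol off the one at ωB97M-V/def2-TZVP; with the median added the sum reads 63.3 kcal/mol and misses by 1.4 kcal/mol: within the allowance. This step is itself among the 36 steps counted.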